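In `C/[N:8]=[N+:9](\C)[N-:2]C(=O)C(F)(F)F` a chain of three nitrogens runs from N8 through N9 to N2. N8 carries a methyl group and is drawn with a double bond to N9; N9 carries a second methyl group and the formal positive charge; N2 carries the formal negative charge and a trifluoroacetyl group, a carbonyl bearing a trifluoromethyl group. In the alkyne `CS[C:3]#[C:5]C` the triple bond joins C3, which carries a methylthio group, to C5, which carries a methyl group. The reaction as drawn is `C/[N:8]=[N+:9](\C)[N-:2]C(=O)C(F)(F)F.CS[C:3]#[C:5]C>>CS[C:3]1=[C:5](C)[N:2](C(=O)C(F)(F)F)[N:9](C)[N:8]1C`. The step drawn here, read from left to right, is a 1,3-dipolar cycloaddition of an azimine to an alkyne. Two bonds form: N8-C3 joins the methyl-bearing end of the chain to the sulfur-bearing carbon, and N2-C5 joins the acylated end to the methyl-bearing carbon. The drawn product has a five-membered ring of three nitrogens and two carbons and carries no formal charges. Around that ring the atoms run C3, C5, N2, N9, N8, and every substituent of the starting materials stays on its atom. In the drawing N8-N9 drops to a single bond, C3-C5 goes from a triple to a double bond, and N9-N2 is single on both sides.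

Unless something else is named, an energy here is an electronic energy at B3LYP-D3(BJ)/def2-SVP in the gas phase, and a barrier is counted from the complex of the two partners. Charges are IAO charges and bond orders are Wiberg bond orders in the IAO basis. The distances to look at are N8-C3 and N2-C5. In the calculation, at 24% of the stretch of the path in which the bonds change the electronic energy at B3LYP-D3(BJ)/def2-SVP in the gas phase is 15.3 kcal/mol above the complex of the two partners, with N8-C3 at 2.34 Å (bond order 0.17), N2-C5 at 2.37 Å (0.15). Where along the stretch in which N8-C3 and N2-C5 change does the transition state lie? The transition state comes at 40% of the stretch of the path in which the bonds change. How far have the bond changes come at that transition state? Judged by how far the bond changes have come, the transition state is early. How high is the barrier between the complex of the two partners and the far side of the path? The calculation gives a 17.9 kcal/mol barrier in electronic energy above the complex of the two partners at B3LYP-D3(BJ)/def2-SVP in the gas phase. Beside it stands a 21.9 kcal/mol barrier in electronic energy above the complex of the two partners at ωB97M-V/def2-TZVP//B3LYP-D3(BJ)/def2-SVP in the gas phase. Along the path the bonds change in one stage.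

N8-C3 and N2-C5 are again the bonds to read on the far side of the barrier. In the computed path, at 96% of the stretch of the path in which the bonds change the electronic energy at B3LYP-D3(BJ)/def2-SVP in the gas phase is 24.6 kcal/mol below the complex of the two partners, with N8-C3 at 1.46 Å (bond order 1.03), N2-C5 at 1.54 Å (0.90). The point at 96% of that stretch is not the path's end: its energy stands 21.6 kcal/mol above the minimum at the product end of the path. The computed step has a reaction energy of -46.2 kcal/mol in electronic energy between the minima at the two ends of the path at B3LYP-D3(BJ)/def2-SVP in the gas phase.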